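Which bonds change in the step `C[C@@H]1[C@@H](S(C)(=O)=O)[C@@:1]2(C)[N:2]=[N:3][C@@H:6]1[N:7]=[N:5]2>>C[C@@H]1[C@@H](S(C)(=O)=O)[C:1](C)=[N:2][N:3]=[CH:6]1.[N:7]#[N:5]`, and how high is its barrier?

The reactant `C[C@H]1[C@H:6]2[N:7]=[N:5][C@:1](C)([N:2]=[N:3]2)[C@@H]1S(C)(=O)=O` is a bicyclic cage with C1 and C6 as its bridgehead carbons. C1 carries a methyl group and C6 carries a hydrogen. Three bridges of two atoms each join these bridgeheads. Two of the bridges are pairs of nitrogens, each pair drawn with a nitrogen-nitrogen double bond: N2 and N3 in one, N5 and N7 in the other. N2 and N5 sit on C1, while N3 and N7 sit on C6. The third bridge consists of two carbons, each bearing a hydrogen. The carbon next to C1 bears the methylsulfonyl group, and the carbon next to C6 bears a methyl group.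

Now the right-hand side. The products are `C[C:1]1=[N:2][N:3]=[CH:6][C@H](C)[C@H]1S(C)(=O)=O` and `[N:7]#[N:5]`. The organic product is a single ring of six atoms, and the small product is dinitrogen, which holds N5 and N7. That bridge has left the cage, so C1-N5 and N7-C6 break. The step makes no bond between atoms that were apart in the reactant. C1 and C6 stay attached to N2 and N3, and C1-N2 rises to a double bond, as does C6-N3. N3-N2 drops to a single bond, and N5-N7 rises to a triple bond. The two carbons of the third bridge keep their hydrogens, their methylsulfonyl and methyl groups, and their links to the bridgeheads. All the changes run round one ring of the cage: C1, N2, N3, C6, N7, N5. How high is the barrier for this change?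

Each number in a solvent rests on single points at the gas-phase geometries, in electronic energy at B3LYP-D3(BJ)/def2-SVP, and is set against the gas phase; the barrier is counted from the minimum at the reactant end of the path; up to 0.5 kcal/mol counts as about the same. For this loss of dinitrogen the calculation finds a barrier of 8.2 kcal/mol in the gas phase. With the conductor-like model, acetonitrile raises the barrier by 0.1 kcal/mol; toluene raises it by 0.1 kcal/mol: both count as about the same as in the gas phase. With SMD, acetonitrile raises the barrier by 0.5 kcal/mol; toluene raises it by 0.3 kcal/mol: both count as about the same as in the gas phase. For each solvent the two continuum models, the conductor-like one and SMD, give barriers within 0.5 kcal/mol of each other. Charges are IAO charges. The labelled atoms are the bridgeheads C1 and C6, N2 and N3 of the bridge that stays, and N5 and N7 of the bridge that leaves; at them C1-N5 and N7-C6 break, C1-N2 and C6-N3 rise to double bonds, N3-N2 drops to a single bond and N5-N7 rises to a triple bond. At the transition state the labelled atoms bear about as much charge, signs aside, as at the reactant end of the path. Take 100 steps computed alike whose labelled atoms bear about as much charge, signs aside, at the transition state: acetonitrile in the conductor-like model lowers the barrier in 51 of them, leaves it about the same in 33 and raises it in 16; this step is among the 33 with about the same barrier; in SMD acetonitrile leaves this step's barrier about the same.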